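In `[H]/[N:1]=[CH:4]\[C:6](=C)[CH2:5][NH2:9]>>[NH:9]=[CH2:5].C=[C:6]=[CH:4][NH2:1]`, N1-H9 forms. N9-H9 breaks, and C5-C6 breaks. In this step a hydrogen-nitrogen bond forms, a carbon-carbon bond breaks, a hydrogen-nitrogen bond breaks, a carbon-carbon single bond becomes a double bond, a carbon-nitrogen single bond becomes a double bond and a carbon-nitrogen double bond becomes a single bond; the steps of its class, steps that start from one molecule, taken from a public data set and computed anew, all share this pattern of bonds between the same elements. Of a structure only the changing bonds, and which of them have an atom in common, decide on membership; 10 non-hydrogen atoms is the largest member's size. The reactant is one open-chain molecule of six heavy atoms, carrying an imine and a primary amine. N1 is the imine nitrogen: it is double-bonded to C4 and bears one hydrogen. C4 bears one hydrogen and is attached to C6. C6 carries a terminal methylene group by a double bond, and its remaining single bond goes to C5. C5 is a methylene carbon attached to N9, the amine nitrogen, and N9 bears two hydrogens, of which H9 is one. At the saddle point the reacting atoms N1, H9, N9, C5, C6 and C4 form a ring of six atoms. The step yields two molecules. One is methanimine: C5-N9 rises to a double bond, and N9 retains one hydrogen. The other is an allene: C6-C4 rises to a double bond and C4-N1 drops to a single bond, with C6 as the central allene carbon, C4 bearing one hydrogen and an amino group, and N1 now holding two hydrogens. On geometries from B3LYP-D3(BJ)/def2-SVP throughout: electronic energies in the gas phase, with barriers from the minimum at the reactant end of the path. The barrier of this step: 58.2 kcal/mol at B3LYP/def2-SVP; 57.9 kcal/mol at B3LYP-D3(BJ)/def2-SVP; the move, -0.3 kcal/mol. The 46 steps of its class computed alike show -0.7 kcal/mol in the median for that change, eight of ten between -1.4 kcal/mol and -0.2 kcal/mol: this step lies inside that span. In eight of ten or more of these steps the class's median, added to the barrier at B3LYP/def2-SVP, gave the barrier at B3LYP-D3(BJ)/def2-SVP to within 0.7 kcal/mol: on a next step of the class computed alike allow for that much. For this step the sum of 58.2 kcal/mol and the median is 57.5 kcal/mol; the barrier at B3LYP-D3(BJ)/def2-SVP is 57.9 kcal/mol, 0.4 kcal/mol away, within the allowance; without the median the distance is 0.3 kcal/mol; here the barrier at B3LYP/def2-SVP taken as it is lies nearer than the sum. This step belongs to the 46 steps counted.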